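`C[S@:6]([CH2:5][C:8](C=O)=[CH2:3])=[O:4]>>C[S:6][O:4][CH2:3][C:8](C=O)=[CH2:5]`

`C[S@:6]([CH2:5][C:8]([N+](=O)[O-])=[CH2:3])=[O:4]>>C[S:6][O:4][CH2:3][C:8]([N+](=O)[O-])=[CH2:5]`

As drawn, from left to right, either reaction is a [2,3]-sigmatropic rearrangement of an allylic sulfoxide or selenoxide (the Mislow-Evans type).

The single change between the two structures is the group on C8: a formyl group in the formyl member, a nitro group in the nitro member. Each reactant is an allylic methyl sulfoxide: S6 bears a methyl group, O4 and the methylene carbon C5, and C5 is bonded to C8, which carries a double bond to the terminal methylene carbon C3. In both reactions the C3-O4 bond forms and the C5-S6 bond breaks. S6-O4 drops to a single bond, C3-C8 drops to a single bond, and C8-C5 rises to a double bond. At the transition state the reacting atoms form a ring of five atoms. The changed group stays on C8, an atom of neither the forming nor the breaking bond, which stands next to C3 and C5. Each product is an allylic sulfenate ester, with C5 as its terminal methylene carbon.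

The barriers are given at B3LYP-D3(BJ)/def2-SVP, in the gas phase, all of them; either member's barrier starts from the reactant at its lowest located minimum; one set of geometries, from B3LYP-D3(BJ)/def2-SVP, serves both kinds of energy, and the harmonic frequencies come from there too; two barriers that lie 1.0 kcal/mol or less apart count as too close to call; a zero-point-corrected energy holds the electronic energy and the zero-point energy of the harmonic vibrations.

The barriers in electronic energy are 13.2 kcal/mol for the formyl member and 10.9 kcal/mol for the nitro member, a gap of 2.3 kcal/mol with the nitro member as the lower.

For the formyl member the barrier in the zero-point-corrected energy is 12.5 kcal/mol, for the nitro member it is 10.3 kcal/mol; the nitro member's is the lower by 2.2 kcal/mol.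

With the change of the kind of energy the formyl member's barrier moves by -0.7 kcal/mol and the nitro member's by -0.6 kcal/mol; the nitro member's barrier less the formyl member's makes a gap of -2.3 kcal/mol before the change and of -2.2 kcal/mol after, a move of 0.1 kcal/mol.

Over 131 counted pairs, made of 119 reactions of this class, a barrier's move has a median size of 0.7 kcal/mol, a gap's move one of 0.1 kcal/mol, and eight of ten gaps move by no more than 0.2 kcal/mol; taken over the 76 pairs whose gap is called in electronic energy: the same order in the zero-point-corrected energy in 74, the other order in none, too close to call in 2; the class's count takes in this pair too.

For a further pair of this class, what the gap is in electronic energy serves as the estimate in the zero-point-corrected energy, and eight of ten stay within 0.2 kcal/mol of that; the barriers themselves move at least twice as far: 0.7 kcal/mol in the median against 0.1 kcal/mol; none of these numbers says how accurate the harmonic treatment is.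

This pair's gap moves by 0.1 kcal/mol, within the allowance of 0.2 kcal/mol; the order of the two holds, with the nitro member the lower in electronic energy as in the zero-point-corrected energy.

How often such an estimate holds was counted on some computed cases of the class; for further cases it may hold less often.

Oxidised sulfur needs a larger basis than def2-SVP. The electronic barriers are better taken from ωB97M-V/def2-TZVP, which on the same geometries gives 24.2 kcal/mol for the formyl member and 21.6 kcal/mol for the nitro member.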